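Bromoketene, `O=[C:7]=[CH:6]Br`, carries its bromine and one hydrogen on C6, and C6 is doubly bonded to C7, the carbon that also holds the terminal oxygen. Its partner, `Clc1ccccc1[CH:3]=[O:2]`, is an aldehyde: C3 is the carbonyl carbon, O2 the carbonyl oxygen, and C3 bears one hydrogen and the aryl ring. The chlorine stands on the ring carbon adjacent to the one joined to C3. The bromine, the chlorine and the two hydrogens on C6 and C3 all stay in place through the change `O=[C:7]=[CH:6]Br.Clc1ccccc1[CH:3]=[O:2]>>O=[C:7]1[C@H:6](Br)[C@H:3](c2ccccc2Cl)[O:2]1`.

Two bonds form: C6-C3 joins the two carbons that bear the substituents, and C7-O2 joins the ketene carbon to the aldehyde oxygen. C6-C7 drops to a single bond, and C3-O2 drops to a single bond. The product is a four-membered lactone ring with the bromine and the aryl ring on neighbouring ring carbons. C7 ends bonded to C6, O2 and its carbonyl oxygen. C6 and C3 each end up holding four different groups, and this is where the fork lies. Both paths make the same bonds from the same two molecules, and they go by the names of their products. The cis lactone path ends in `O=[C:7]1[O:2][C@@H:3](c2ccccc2Cl)[C@H:6]1Br`, and the trans lactone path ends in `O=[C:7]1[O:2][C@H:3](c2ccccc2Cl)[C@H:6]1Br`. These two structures differ only in the relative arrangement of the bromine on C6 and the aryl ring on C3.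

From the structures one would expect the two molecules to meet in a crossed arrangement. The forecaster pictured the aryl ring sitting over the ketene carbonyl on the way to the cis lactone. The ring would then stay clear of the bromine. The forecaster judged the bromine to be only moderately large. The attraction between the aryl ring and the ketene was expected to outweigh any penalty of the cis arrangement. The forecaster thought that the ortho chlorine would change little of this. The forecaster expected that the cis lactone path would have the lower barrier by a stated margin.

Energies are given in electronic energy at ωB97M-V/def2-TZVP//B3LYP-D3(BJ)/def2-SVP in the gas phase, unless something else is named, and a barrier is counted from the separated molecules. The blind forecast that the cis lactone path would have the lower barrier does not hold: the barrier in electronic energy above the separated molecules at ωB97M-V/def2-TZVP//B3LYP-D3(BJ)/def2-SVP in the gas phase on the trans lactone path, 16.8 kcal/mol, is lower than that on the cis lactone path, 18.5 kcal/mol. The blind forecast of 2.0 kcal/mol for the gap by which the cis lactone path would lie below the other, both barriers taken in electronic energy above the separated molecules at ωB97M-V/def2-TZVP//B3LYP-D3(BJ)/def2-SVP in the gas phase, came out 3.7 kcal/mol too large. Across the fork, the trans lactone path is favoured over the cis lactone path, of the paths computed, and the barrier in electronic energy above the separated molecules at ωB97M-V/def2-TZVP//B3LYP-D3(BJ)/def2-SVP in the gas phase of the trans lactone path lies 1.7 kcal/mol below that of the cis lactone path.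

By bond order is meant the Wiberg bond order in the IAO basis, by charge the IAO charge, at B3LYP-D3(BJ)/def2-SVP. What do the two forming bonds look like at each transition state? The calculation places C6-C3 at 2.45 Å and C7-O2 at 1.71 Å at the transition state of the cis lactone path. At the transition state of the cis lactone path, C6-C3 is less advanced than C7-O2. The companion structure has C6-C3 at 2.57 Å and C7-O2 at 1.61 Å at the transition state of the trans lactone path, and at the transition state of the trans lactone path, C7-O2 is further along than C6-C3. For the position along the reaction coordinate, the transition state is early in both paths.

How is charge shared among O2, C3 and C7 in the two structures? At the aldehyde oxygen, the charge on O2 at the transition state of the trans lactone path, -0.31 e, is more positive than that at the transition state of the cis lactone path, -0.38 e. Next comes the aldehyde carbon: the charge on C3 at the transition state of the trans lactone path, 0.18 e, is more negative than that at the transition state of the cis lactone path, 0.21 e. At the ketene carbon, the charge on C7 at the transition state of the cis lactone path, 0.44 e, and that at the transition state of the trans lactone path, 0.44 e, are about the same.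

The two lactones themselves are the next thing to compare. For these products, the reaction energy in electronic energy between the separate, relaxed molecules of the two sides at ωB97M-V/def2-TZVP//B3LYP-D3(BJ)/def2-SVP in the gas phase on the cis lactone path, -35.9 kcal/mol, and that on the trans lactone path, -35.7 kcal/mol, are about the same. For comparison, the barrier in electronic energy above the separated molecules at B3LYP-D3(BJ)/def2-SVP in the gas phase on the trans lactone path, 10.1 kcal/mol, is lower than that on the cis lactone path, 12.9 kcal/mol.

Does the C7-O2 distance at the transition state go along with the barrier in this pair?

In this pair the lower barrier in electronic energy above the separated molecules at ωB97M-V/def2-TZVP//B3LYP-D3(BJ)/def2-SVP in the gas phase goes with the shorter C7-O2 distance at the transition state.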